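Groups sit on or next to every reacting atom in `CO/[CH:7]=[CH:2]/[CH2:1][B:4](OC)OC.FC[CH:6]=[O:3]>>CO[C@@H:7]([CH:2]=[CH2:1])[C@@H:6](CF)[O:3][B:4](OC)OC`. Start with the boron partner. C7 carries a methoxy group and a double bond to C2, and as drawn the methoxy group and C1 stand on opposite sides of that double bond. C2 is joined to C1, a methylene carbon, and C1 is joined to B4. B4 carries two methoxy groups, so the boron has three neighbours: C1 and two oxygens. Now the aldehyde. C6 is its carbonyl carbon, double-bonded to O3, and C6 also carries one hydrogen and a fluoromethyl group. The fluorine sits on the carbon next to C6.

Walk across the arrow and compare the two sides. In the product C7 is bonded to C6, so the two partners are joined carbon to carbon. O3 is bonded to B4, so the boron has traded its carbon neighbour for a third oxygen. C1 is now the end of a vinyl group on C7, and the methoxy group has stayed on C7. Bond by bond, C7-C6 forms, B4-O3 forms and C1-B4 breaks. C2-C1 rises to a double bond, C7-C2 drops to a single bond, and O3-C6 drops to a single bond. C7 and C6 are both stereocentres in the product as drawn, each with four different groups, so this one step builds two neighbouring centres.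

In the calculation the reacting atoms at the saddle point form a ring of six atoms, a chair, running C7, C2, C1, B4, O3, C6 and closing at C7. How high is the pass through that chair?

No structure was relaxed in a solvent: each number there rests on single points at the gas-phase geometries and is set against the gas phase; energies are electronic, at B3LYP-D3(BJ)/def2-SVP, the barrier counted from the complex of the two partners; 0.5 kcal/mol or less counts as about the same. The calculation gives this step a barrier of 11.9 kcal/mol in the gas phase. With the conductor-like model, acetonitrile lowers the barrier by 1.5 kcal/mol; toluene lowers it by 0.8 kcal/mol. With SMD, acetonitrile lowers the barrier by 1.4 kcal/mol; toluene lowers it by 0.3 kcal/mol: the second counts as about the same as in the gas phase. For each solvent the two continuum models, the conductor-like one and SMD, give barriers within 0.5 kcal/mol of each other. The fluoromethyl group stays on C6 from one side of the arrow to the other, and the two methoxy groups stay on B4. The charges are IAO charges. The labelled atoms as drawn are C7, C2, C1, B4, O3 and C6: at them C7-C6 and B4-O3 form, C1-B4 breaks, C2-C1 rises to a double bond, C7-C2 drops to a single bond, and O3-C6 drops to a single bond. The labelled atoms bear 0.31 e less charge, whatever its sign, at the transition state than at the reactant end of the path. Of every 100 steps computed alike whose labelled atoms bear over 0.10 e less charge, signs aside, at the transition state, acetonitrile in the conductor-like model lowers the barrier in 31, leaves it about the same in 35 and raises it in 34: this step is one of the 31 with the lower barrier; in SMD acetonitrile lowers this step's barrier.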